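`[CH2:7]=[N+:8]=[N-:2].C1COC([C:4]#[N:9])O1`

What is the barrier of the step below, given that one saddle point can be quoted as several different numbers?

The ring in which the bonds change has five atoms, C7, N8, N2, N9 and C4, and it appears in the reaction `[CH2:7]=[N+:8]=[N-:2].C1COC([C:4]#[N:9])O1>>C1COC([C:4]2=[N:9][N:2]=[N:8][CH2:7]2)O1`. The step drawn here, read from left to right, is a 1,3-dipolar cycloaddition of a diazo compound to a nitrile. In `[CH2:7]=[N+:8]=[N-:2]` the chain runs from the methylene carbon C7 through N8, which carries the formal positive charge, to N2, which carries the formal negative charge. In `[N:9]#[C:4]C1OCCO1` the cyano group, C4 triple-bonded to N9, stands on a ring carbon that bears two oxygen atoms. Two bonds form: C7-C4 joins the carbon ends, and N2-N9 joins the nitrogen ends. C7-N8 drops to a single bond, and C4-N9 is drawn as a double bond in the product `C1COC(C2=NN=NC2)O1`.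

How high does the saddle point stand above the two separated molecules? How far does that figure move with the kind of energy, and how far with the level of theory?

Unless something else is named, an energy here is an electronic energy at ωB97M-V/def2-TZVP on geometries from B3LYP-D3(BJ)/def2-SVP in the gas phase, and a barrier is counted from the separated molecules. On that convention the calculation finds a barrier of 16.6 kcal/mol in electronic energy above the separated molecules at ωB97M-V/def2-TZVP//B3LYP-D3(BJ)/def2-SVP in the gas phase.

The kinds of energy come in turn, starting from that bare electronic figure. With zero-point energy the step has a barrier of 18.5 kcal/mol in electronic energy with zero-point energy above the separated molecules at ωB97M-V/def2-TZVP//B3LYP-D3(BJ)/def2-SVP in the gas phase. Enthalpy brings a barrier of 17.6 kcal/mol in enthalpy above the separated molecules at ωB97M-V/def2-TZVP//B3LYP-D3(BJ)/def2-SVP in the gas phase. The harmonic free energy comes out as a barrier of 29.6 kcal/mol in free energy (harmonic, 1 atm) above the separated molecules at ωB97M-V/def2-TZVP//B3LYP-D3(BJ)/def2-SVP in the gas phase. The treatment of low modes after Grimme gives each vibration an entropy between that of a harmonic oscillator and that of a free rotor, the closer to the rotor the softer the vibration, while zero-point energy and enthalpy stay harmonic. Under that treatment the free energy comes out as a barrier of 30.2 kcal/mol in free energy (low modes after Grimme, 1 atm) above the separated molecules at ωB97M-V/def2-TZVP//B3LYP-D3(BJ)/def2-SVP in the gas phase. The standard state is the last change of kind. Harmonic free energy on the molar scale gives a barrier of 27.7 kcal/mol in free energy (harmonic, 1 M) above the separated molecules at ωB97M-V/def2-TZVP//B3LYP-D3(BJ)/def2-SVP in the gas phase. The low-mode treatment on the same scale gives a barrier of 28.3 kcal/mol in free energy (low modes after Grimme, 1 M) above the separated molecules at ωB97M-V/def2-TZVP//B3LYP-D3(BJ)/def2-SVP in the gas phase.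

What happens when the structures stay as they are and only the level of the energy changes? The barrier in electronic energy above the separated molecules in the gas phase, always with the saddle point and the minima on both sides as optimised at B3LYP-D3(BJ)/def2-SVP, comes to 12.7 kcal/mol at B3LYP-D3(BJ)/def2-SVP, 14.0 kcal/mol at M06-2X/6-31G(d), 11.4 kcal/mol at PBE0-D3(BJ)/def2-SVP, 15.2 kcal/mol at ωB97X-D/def2-SVP and 16.6 kcal/mol at ωB97M-V/def2-TZVP. Each shift is counted against the level of the geometries. Taking the levels one by one, going from B3LYP-D3(BJ)/def2-SVP to M06-2X/6-31G(d)//B3LYP-D3(BJ)/def2-SVP, in electronic energy in the gas phase, raises the barrier, counted from the separated molecules, by 1.3 kcal/mol. In the same comparison, going from B3LYP-D3(BJ)/def2-SVP to PBE0-D3(BJ)/def2-SVP//B3LYP-D3(BJ)/def2-SVP, in electronic energy in the gas phase, lowers the barrier, counted from the separated molecules, by 1.3 kcal/mol. Finally, going from B3LYP-D3(BJ)/def2-SVP to ωB97X-D/def2-SVP//B3LYP-D3(BJ)/def2-SVP, in electronic energy in the gas phase, raises the barrier, counted from the separated molecules, by 2.5 kcal/mol.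

Where does the step lead? The path shows a reaction energy of -10.4 kcal/mol in electronic energy between the minima at the two ends of the path at B3LYP-D3(BJ)/def2-SVP in the gas phase. The step has a reaction energy of -15.0 kcal/mol in electronic energy between the minima at the two ends of the path at ωB97M-V/def2-TZVP//B3LYP-D3(BJ)/def2-SVP in the gas phase.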